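The bonds to make in `O=[C:3]=[C:5](Cl)Cl.CC(C)(Cl)[C:6]#[CH:4]>>CC(C)(Cl)[C:6]1=[CH:4][C:5](Cl)(Cl)[C:3]1=O` are C5-C4 and C3-C6. Nothing is drawn as breaking outright: C5-C3 drops to a single bond, and the triple bond C6-C4 ends up as a double bond. The product is a four-membered ring with a carbonyl group in it. The step drawn here, read from left to right, is a [2+2] cycloaddition of a ketene with an alkyne to a cyclobutenone. Partner A is `O=[C:3]=[C:5](Cl)Cl`, which bears C3 and C5, and partner B is `[CH:4]#[C:6]C(C)(C)Cl`, which bears C4 and C6. Both new bonds link one carbon of partner A to one carbon of partner B.

Now the neighbours of the reacting atoms. C5 carries two chlorines and C3 carries the oxygen. C4 carries a hydrogen, while C6 carries a carbon bearing two methyl groups and a chlorine. As drawn, C3 pairs with C6, the substituted end, and C5 with C4, the end bearing hydrogen. Do the two bonds close at the same pace? Which of them has come further at the saddle point, and where does that point lie between the two ends? What does it cost to bend each partner, how high is the climb, and where does the step end?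

Distances come first. The optimised structure has C5-C4 at 2.78 Å and C3-C6 at 1.76 Å at the transition state. Beside those stand a C5-C4 distance of 1.51 Å at the product end of the path and a C3-C6 distance of 1.50 Å. To say how far each bond has come, bond orders are the tool. By bond order is meant the Wiberg bond order in the IAO basis, by charge the IAO charge, at B3LYP-D3(BJ)/def2-SVP. The structure has C5-C4 with a bond order of 0.14 at the transition state and C3-C6 with a bond order of 0.51. Beside them it has C5-C3 with a bond order of 1.41 and C6-C4 with a bond order of 2.31. At the transition state, C5-C4 is less advanced than C3-C6. C5-C4 has made 13% of its change in bond order at the transition state, and C3-C6 has made 51% of its change in bond order. On average the two forming bonds stand at 32% of their change in bond order, and the saddle point is early.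

Now the energies: what follows is electronic energy at PBE0-D3(BJ)/def2-TZVP on geometries from B3LYP-D3(BJ)/def2-SVP in the gas phase, with each barrier counted from the complex of the two partners, wherever nothing else is named. What does the bending cost? The electronic distortion energy of partner B at B3LYP-D3(BJ)/def2-SVP in the gas phase, 7.1 kcal/mol, is smaller than that of partner A, 27.3 kcal/mol. Between the bent partners the calculation finds an electronic interaction energy of -23.4 kcal/mol between the two distorted partners at the transition state at B3LYP-D3(BJ)/def2-SVP in the gas phase. The climb comes out as a 14.9 kcal/mol barrier at PBE0-D3(BJ)/def2-TZVP//B3LYP-D3(BJ)/def2-SVP in the gas phase, in electronic energy, above the complex of the two partners. The step ends with a reaction energy of -59.5 kcal/mol at PBE0-D3(BJ)/def2-TZVP//B3LYP-D3(BJ)/def2-SVP in the gas phase, in electronic energy, between the minima at the two ends of the path.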